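Student: For `CCOc1ccc[c:8]([O:5][C:4](SC)=[S:9])c1>>CCOc1ccc[c:8]([S:9][C:4](SC)=[O:5])c1`, how high is the barrier, and how far does that number differ from level to level?

Tutor: Start with the bonds. C8-S9 has to form and C8-O5 has to break. Now read the two sides. On the left, the ring carbon C8 carries O5, O5 is bonded to C4, and C4 holds S9 through a double bond and also bears the methylthio group. On the right, C8 carries S9, and C4 holds O5 through a double bond. So O5-C4 rises to a double bond and C4-S9 drops to a single bond. The ethoxy group on the ring and the methylthio group on C4 stay as drawn. As drawn, from left to right, this step is a 1,3 shift of an aryl group from oxygen to sulfur in O-aryl thiono compounds.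

The saddle point and the minima on both sides were optimised at B3LYP-D3(BJ)/def2-SVP, and every other level here is a single point on those structures. That leaves three questions. How high is the barrier at the level of the optimisation? What is the reaction energy there? And what does each of the other levels give? The setting, unless another is named: electronic energy, B3LYP-D3(BJ)/def2-SVP, the gas phase, with a barrier measured from the reactant at its lowest located minimum.

For the level of the optimisation, the calculation arrives at a barrier of 41.5 kcal/mol above the reactant at its lowest located minimum, in electronic energy at B3LYP-D3(BJ)/def2-SVP in the gas phase. The two ends of the step are separated by a -13.5 kcal/mol reaction energy between the reactant and the product, each at its lowest located minimum, in electronic energy at B3LYP-D3(BJ)/def2-SVP in the gas phase.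

Take B3LYP/6-31G(d) next. This single point yields a barrier of 40.0 kcal/mol above the reactant at its lowest located minimum, in electronic energy at B3LYP/6-31G(d)//B3LYP-D3(BJ)/def2-SVP in the gas phase. For the two ends of the step it has a -13.2 kcal/mol reaction energy between the reactant and the product, each at its lowest located minimum, in electronic energy at B3LYP/6-31G(d)//B3LYP-D3(BJ)/def2-SVP in the gas phase. With B3LYP-D3(BJ)/def2-SVP as the reference, B3LYP/6-31G(d)//B3LYP-D3(BJ)/def2-SVP gives a barrier, counted from the reactant at its lowest located minimum, that is 1.5 kcal/mol lower, in electronic energy in the gas phase.

What about PBE0-D3(BJ)/def2-TZVP? Here the step carries a barrier of 39.9 kcal/mol above the reactant at its lowest located minimum, in electronic energy at PBE0-D3(BJ)/def2-TZVP//B3LYP-D3(BJ)/def2-SVP in the gas phase. Its two ends are separated by a -15.8 kcal/mol reaction energy between the reactant and the product, each at its lowest located minimum, in electronic energy at PBE0-D3(BJ)/def2-TZVP//B3LYP-D3(BJ)/def2-SVP in the gas phase. With B3LYP-D3(BJ)/def2-SVP as the reference, PBE0-D3(BJ)/def2-TZVP//B3LYP-D3(BJ)/def2-SVP gives a barrier, counted from the reactant at its lowest located minimum, that is 1.6 kcal/mol lower, in electronic energy in the gas phase.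

Then come M06-2X/6-31G(d) and M06-2X/6-311+G(d,p), one basis set after the other. The first of this pair comes up with a barrier of 46.3 kcal/mol above the reactant at its lowest located minimum, in electronic energy at M06-2X/6-31G(d)//B3LYP-D3(BJ)/def2-SVP in the gas phase. Beside it stands a -11.9 kcal/mol reaction energy between the reactant and the product, each at its lowest located minimum, in electronic energy at M06-2X/6-31G(d)//B3LYP-D3(BJ)/def2-SVP in the gas phase. With B3LYP-D3(BJ)/def2-SVP as the reference, M06-2X/6-31G(d)//B3LYP-D3(BJ)/def2-SVP gives a barrier, counted from the reactant at its lowest located minimum, that is 4.8 kcal/mol higher, in electronic energy in the gas phase.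

Its partner gives a barrier of 44.5 kcal/mol above the reactant at its lowest located minimum, in electronic energy at M06-2X/6-311+G(d,p)//B3LYP-D3(BJ)/def2-SVP in the gas phase. The step's two ends now show a -13.7 kcal/mol reaction energy between the reactant and the product, each at its lowest located minimum, in electronic energy at M06-2X/6-311+G(d,p)//B3LYP-D3(BJ)/def2-SVP in the gas phase. With B3LYP-D3(BJ)/def2-SVP as the reference, M06-2X/6-311+G(d,p)//B3LYP-D3(BJ)/def2-SVP gives a barrier, counted from the reactant at its lowest located minimum, that is 3.0 kcal/mol higher, in electronic energy in the gas phase.

That leaves ωB97X-D/def2-SVP. The saddle point here stands at a barrier of 45.5 kcal/mol above the reactant at its lowest located minimum, in electronic energy at ωB97X-D/def2-SVP//B3LYP-D3(BJ)/def2-SVP in the gas phase. For the two ends there is a -13.4 kcal/mol reaction energy between the reactant and the product, each at its lowest located minimum, in electronic energy at ωB97X-D/def2-SVP//B3LYP-D3(BJ)/def2-SVP in the gas phase. With B3LYP-D3(BJ)/def2-SVP as the reference, ωB97X-D/def2-SVP//B3LYP-D3(BJ)/def2-SVP gives a barrier, counted from the reactant at its lowest located minimum, that is 4.0 kcal/mol higher, in electronic energy in the gas phase.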